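Let us begin with the groups you can read off the drawing, on and next to the reacting atoms: `C[C:9](C)(O[C:8](O)=[O:3])[C:2](N)=O>>C[C:9]1(C)O[C@:8]1(O)[O:3][C:2](N)=O`. A carbon-carbon bond forms, a carbon-oxygen bond forms, a carbon-carbon bond breaks and a carbon-oxygen double bond becomes a single bond: this step and the other members of its class, steps that start from one molecule, taken from two public data sets and computed anew, share this pattern of bonds. Of a structure only the changing bonds, and which of them have an atom in common, decide on membership; 10 non-hydrogen atoms is the largest member's size.

What sits on C9? You find two methyl groups, the amide carbon C2, and an oxygen that links C9 to C8. C2 carries an amino group and a carbonyl oxygen besides. C8 carries a hydroxyl group and is doubly bonded to O3. Read as a whole, the reactant is a monoester of carbonic acid whose ester oxygen stands on a carbon that also bears a primary amide.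

Which bonds have to change? Follow the labels and take C2 to begin with. In the reactant it hangs on C9, and in the product it hangs on O3. C9-C2 breaks and C2-O3 forms, which hands the amide unit from carbon to oxygen. What does C9 bond to instead? It bonds to C8: C9-C8 forms. C8-O3 drops to a single bond. At the saddle point the reacting atoms C9, C8, O3 and C2 make up a ring of four atoms.

And what is new in the product? You now have an oxirane, a three-membered ring of C9, C8 and the linking oxygen. C9 bears its two methyl groups inside that ring's frame, C8 bears the hydroxyl group and O3, and O3 ties C8 to C2, so a carbamate group hangs on the ring.

Gas phase, electronic energies, barriers from the minimum at the reactant end of the path; the geometries come from B3LYP-D3(BJ)/def2-SVP. At B3LYP/def2-SVP this step's barrier is 94.5 kcal/mol, at B3LYP-D3(BJ)/def2-SVP 95.2 kcal/mol: a move by +0.7 kcal/mol. For that change the class's median is -0.1 kcal/mol over 119 steps computed alike; eight of ten lie between -1.0 kcal/mol and +0.4 kcal/mol; this step lies over the upper end of that span. The class's median move, -0.1 kcal/mol, is small: what counts on a next step of this class computed alike is the allowance: the barrier at B3LYP/def2-SVP with the median added came within 0.9 kcal/mol of the barrier at B3LYP-D3(BJ)/def2-SVP in eight of ten or more of these steps. If nothing is added, this step's barrier at B3LYP/def2-SVP is 0.7 kcal/mol off the one at B3LYP-D3(BJ)/def2-SVP; once the median is added the distance is 0.8 kcal/mol (the sum: 94.4 kcal/mol): within the allowance; on this step the median added makes the miss larger, not smaller; that allowance is the span's longer side from the median: a step can lie beyond the end nearer the median and within the allowance. This step is itself among the 119 steps counted.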